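How close did a forecast made from the structures alone come for this step?

Let us begin with what the forecaster could see, and what not. It had the drawn structures and the bonds that change, and it had no number from the calculation. The step is this: `c1c(OC)ccc(c1)Nc1nc[n:8]c2c1cn[nH]2.C[CH2:6][Br:5]>>O(C)c1ccc(cc1)Nc1nc[n+:8]([CH2:6]C)c2[nH]ncc21.[Br-:5]`.

What happens here is a substitution of halide by the ring nitrogen of a pyridine-type ring.

Read the drawing with care. The substrate has a six-membered ring fused to a five-membered ring. An amino nitrogen links the six-membered ring to a benzene ring, and that benzene ring has a methoxy group para to the amino nitrogen. N8 is a ring nitrogen bonded to two ring carbons. In the bromoethane, C6 is the carbon bonded to Br5. The bond N8-C6 forms and the bond C6-Br5 breaks. The left side holds two neutral molecules, and the right side holds a cation and a bromide anion.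

The forecaster reasoned that two neutral partners would become a cation and an anion. It argued that attraction within the pair would have to pay for this separation of charge. The forecaster thought that the second ring nitrogen and the fused pyrazole would make N8 a weaker donor than a simple pyridine. It expected the anilino group and its para methoxy group to make up part of that loss. The forecaster judged that the methyl group on C6 would add to the barrier. It expected C6-Br5 at the saddle point to be stretched well beyond its normal length because the bromide would need to leave in large part for the charge-separated structure to be reached. It expected N8-C6 at the saddle point to be fairly short and clearly longer than in the product.

Now we can turn to the calculation. The source of energies and geometries is OrbMol v2, a neural network potential. The zero is the two partners' complex, with gas-phase free energy (298 K and 1 atm, low modes after Grimme), unless noted.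

For the step as drawn, the calculation yields a barrier of 36.1 kcal/mol. The blind forecast of 30.0 kcal/mol for the barrier lay 6.1 kcal/mol too low. One starting conformer stands behind the barrier.

Next, look at the saddle point itself. The three reacting atoms make an angle N8-C6-Br5 of 165° in the transition structure. GFN2-xTB provided both the charges and the Wiberg bond orders. The two changing bonds carry an N8-C6 bond order of 0.38 in the transition structure and a C6-Br5 bond order of 0.50.

The carbon-bromine bond comes with a C6-Br5 separation of 1.95 Å at the reactant end and C6-Br5 at 2.55 Å in the transition structure. The forecast of 2.55 Å for C6-Br5 turned out right to the printed digit.

The new bond appears with N8-C6 of length 1.48 Å at the product end and N8-C6 at 1.92 Å at the transition state. The forecast of 2.03 Å for N8-C6 proved 0.11 Å too long. The potential imitates ωB97M-V with def2-TZVPD.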